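In `C[S@@:9]([CH2:3][C:7](OC(F)(F)F)=[CH2:4])=[O:5]>>C[S:9][O:5][CH2:4][C:7](OC(F)(F)F)=[CH2:3]` you have to make one bond, C4-O5, and break one, C3-S9. As drawn, from left to right, this step is a [2,3]-sigmatropic rearrangement of an allylic sulfoxide or selenoxide (the Mislow-Evans type).

What are you looking at on the left? Start at the sulfur, S9. As drawn, it carries three groups: a methyl group, the oxygen O5 by a double bond, and the methylene carbon C3. The drawing of the reactant also marks S9 as a stereocentre. Now walk along the chain from there. C3 is joined to C7, and C7 is joined to the terminal methylene carbon C4 by a double bond. What else sits on C7? An oxygen that carries a trifluoromethyl group. That oxygen and the methyl group on S9 are substituents here: none of their bonds is on the list of bonds that change.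

Which atoms react, then? There are five: S9, C3, C7, C4 and O5. At the saddle point these reacting atoms form a ring of five atoms.

And what happens to the bonds between them, besides the one made and the one broken? Three more change their order, and you can read each of them off the drawing. C7-C3 rises to a double bond. C4-C7 drops to a single bond. S9-O5 drops to a single bond as well.

What is new on the right, then? The product is a sulfenate ester: O5 now bridges S9 and C4, S9 keeps its methyl group, and C3 has become the terminal methylene carbon.

B3LYP-D3(BJ)/def2-SVP, gas phase, for energies, geometries and harmonic frequencies alike; in this class one molecule passes through the saddle point, and both barriers count from the reactant at its lowest located minimum. Zero-point energy is what a molecule's vibrations keep at absolute zero; a barrier takes in its change from starting point to saddle point. 16.2 kcal/mol in electronic energy, 15.0 kcal/mol with zero-point energy: a correction of -1.2 kcal/mol. 114 reactions of the class are counted: their median correction is -0.7 kcal/mol, and four of five run from -1.0 kcal/mol to -0.5 kcal/mol. A margin of 0.3 kcal/mol around the electronic barrier less 0.7 kcal/mol took in at least four in five of these reactions: keep it for a further reaction. What the median correction gives here, 15.5 kcal/mol, misses the computed 15.0 kcal/mol by 0.5 kcal/mol: outside the margin. With the geometries unchanged, a better level, ωB97M-V/def2-TZVP, gives this step an electronic barrier of 28.0 kcal/mol.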